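I read the drawing: `CCC(=O)/[CH:5]=[S+:4]/[O-:3].CS[CH:8]=[CH2:2]>>CCC(=O)[C@@H:5]1[S:4][O:3][C@H:8](SC)[CH2:2]1`. C5 carries a carbonyl group, and an ethyl group sits on that carbonyl carbon. C5 is double-bonded to S4. S4 is drawn with a plus sign. O3 hangs on S4 and is drawn with a minus sign. On the other partner, C8 carries a methylthio group. C2 is a methylene end, double-bonded to C8.

As drawn, from left to right, this step is a 1,3-dipolar cycloaddition of a sulfine (a thiocarbonyl oxide) to an alkene. This sulfine has two forms, and this step starts from the one with the larger group on carbon across from the oxygen; its barrier and reaction energy count from that form alone.

Now the bonds, and I name them one by one. C5-C2 forms. O3-C8 forms. That makes two new bonds. C5-S4 drops to a single bond. C2-C8 drops to a single bond. The drawn product has a ring of five atoms: C5, S4, O3, C8 and C2. The carbonyl group stays on C5 and the methylthio group stays on C8. The transition state in the calculation is endo, and in it the carbonyl group on C5 is s-trans to the reacting C5-S4 double bond.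

That is the map of the atoms. Now I walk the path from the reactant end. Two conventions come next. Energies are given in electronic energy at B3LYP-D3(BJ)/def2-SVP in the gas phase and a barrier is counted from the complex of the two partners, unless something else is named. The charges are IAO charges and the bond orders are of Wiberg's kind, in the IAO basis.

I look at C5-C2 and at O3-C8. In the calculation, the point at 3% of the stretch of the path in which the bonds change has an electronic energy at B3LYP-D3(BJ)/def2-SVP in the gas phase of 4.2 kcal/mol above the complex of the two partners, with 2.54 Å for C5-C2 (bond order 0.11), 2.89 Å for O3-C8 (0.04).

Where does the transition state lie? The transition state is reached at 32% of the stretch of the path in which the bonds change. How far have the bond changes come there? Judged by how far the bond changes have come at the transition state, 36% on average (under 40% early, over 60% late), the transition state is early; the per cent of the stretch says where it lies on the way, which is another measure.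

How high is the climb to that point? For this step the calculation gives a barrier of 11.8 kcal/mol at B3LYP-D3(BJ)/def2-SVP in the gas phase, in electronic energy, above the complex of the two partners. Beside it stands a barrier of 17.5 kcal/mol at ωB97M-V/def2-TZVP//B3LYP-D3(BJ)/def2-SVP in the gas phase, in electronic energy, above the complex of the two partners.

Do C5-C2 and O3-C8 change together or one after the other? Along the path O3-C8 lags behind C5-C2. And where does each of the two pass the middle of its change? C5-C2 has made half of its change by 30% of the stretch of the path in which the bonds change, and O3-C8 has made half of its change by 72% of that stretch. I state the shape of the path plainly. The path runs in one stage.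

Now I look again at C5-C2 and O3-C8. Here the point at 100% of the stretch of the path in which the bonds change has an electronic energy at B3LYP-D3(BJ)/def2-SVP in the gas phase of 22.9 kcal/mol below the complex of the two partners, with 1.56 Å for C5-C2 (bond order 0.97), 1.56 Å for O3-C8 (0.88). At 100% of that stretch the path is not yet at its end: the energy there lies 7.5 kcal/mol above the minimum at the product end of the path. The step has a -30.4 kcal/mol reaction energy at B3LYP-D3(BJ)/def2-SVP in the gas phase, in electronic energy, between the minima at the two ends of the path.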